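Here is the step on the board today, so read it with me: `C1(=O)[c:7]2[c:3](/C=C\c3ccccc3)[cH:2][c:1](cc2O[C@H](c2ccccc2)C1)[O:4][CH2:6][CH:5]=[CH2:8]>>[C:1]1(C=C2[C:7](C(=O)C[C@H](O2)c2ccccc2)=[C:3](/C=C\c2ccccc2)[C@@H:2]1[CH2:8][CH:5]=[CH2:6])=[O:4]`. On seeing these structures, the forecaster thought of a concerted pericyclic shift that would carry the allyl group from O4 to C2.

The drawing shows a Claisen shift of an allyl aryl ether.

You can read the changes off the drawing. In the reactant, O4 joins C1 of the benzene ring to C6, the methylene carbon of the allyl group. C2 is a ring carbon with a hydrogen, and it sits between C1 and C3. C3 carries the styryl group, and C7 carries the ketone carbon of the second ring. In the product, C8-C2 forms and C6-O4 breaks. C5-C6 rises to a double bond, and C8-C5 falls to a single bond. O4-C1 rises to a double bond as well, and so does C3-C7. C2 keeps its hydrogen, and the ring is no longer aromatic.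

What would such a step cost? The forecaster reasoned that the main cost would be giving up the aromatic ring. The ketone and the ring ether oxygen should turn the developing dienone into a push-pull system and should trim the barrier a little. The styryl group on C3 should press a little on the forming bond, and it might also conjugate with the developing diene. The forecaster concluded that these effects would roughly cancel and that the value would sit near that of the parent allyl phenyl ether.

And the transition state? The forecaster pictured it as loose and somewhat dissociative. The forecaster reasoned that the ring would resist attack, so C6-O4 should be well stretched there. The forecaster expected C8-C2 to be the longer of the two, since carbon-carbon bond formation onto an aromatic carbon should be less advanced than cleavage of the weaker carbon-oxygen bond.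

Now to the calculation. The energies and coordinates come from a neural network potential, OrbMol v2. The scale is gas-phase electronic energy, from the path's first minimum.

Compare the product with the reactant and you find a reaction energy that comes to 9.7 kcal/mol between the path's two minima. How high is the barrier? You get a barrier of 38.7 kcal/mol. The blind forecast of 35.0 kcal/mol for the barrier was 3.7 kcal/mol too low. The barrier rests on a single initial conformer.

What does the saddle point look like? Wiberg bond orders are those of GFN2-xTB. Around the oxygen and the allyl unit, the saddle point shows a bond order of 1.43 for O4-C1 at the saddle, a bond order of 1.48 for C5-C6 and a bond order of 1.46 for C8-C5. Inside the ring, you see a bond order of 1.17 for C1-C2, a bond order of 1.26 for C2-C3 and a bond order of 1.43 for C3-C7. The bond that forms and the bond that breaks show a bond order of 0.35 for C8-C2 and a bond order of 0.32 for C6-O4.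

Now the lengths. The forming bond appears as C8-C2 at 1.56 Å at the end of the path and as C8-C2 at 2.17 Å in the transition state. The guess of 2.35 Å for C8-C2 came out 0.18 Å too long. The breaking bond appears as C6-O4 at 1.43 Å at the path's reactant end and as C6-O4 at 2.07 Å in the transition state. The guess of 2.15 Å for C6-O4 ended up 0.08 Å too long. The potential imitates ωB97M-V/def2-TZVPD. To agree with DFT on steps of this kind, the energy of the saddle point was lowered by three tenths of a kcal/mol.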